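`c1(ccc(nc1)/C=C/[C@@H]1[C@@H]2[C@@H](CCCC2)C[C@@]1([OH:9])C)-c1cc(F)ccc1.[n+:8]1(ccc(N2CCCC2)cc1)[C:7](=O)C(C)C.[O-:4]C(C(C)C)=O`

O9-C7 and H9-O4 are the bonds to form, and C7-N8 and O9-H9 are the bonds to break, in `c1(ccc(nc1)/C=C/[C@@H]1[C@@H]2[C@@H](CCCC2)C[C@@]1([OH:9])C)-c1cc(F)ccc1.[n+:8]1(ccc(N2CCCC2)cc1)[C:7](=O)C(C)C.[O-:4]C(C(C)C)=O>>[C@@H]12[C@@H](CCCC1)C[C@]([O:9][C:7](=O)C(C)C)([C@@H]2/C=C/c1ccc(cn1)-c1cc(ccc1)F)C.[OH:4]C(=O)C(C)C.C1N(CCC1)c1cc[n:8]cc1`. The change drawn is an acyl transfer from an acyl pyridinium ion to an alcohol, with a carboxylate taking the proton.

As a synthetic chemist, I look at the neighbours of those atoms. O9 is the hydroxyl oxygen on a ring carbon that also carries a methyl group, in a five-membered ring fused to a six-membered ring. The next ring carbon bears the alkene chain, with its pyridine ring and fluorophenyl group. C7 carries an isopropyl group, a carbonyl oxygen and N8, the positively charged ring nitrogen. That ring has a pyrrolidine ring on the carbon across from N8. O4 carries the negative charge of the isobutyrate.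

Now the practical questions. How close does O9 come to C7 at the saddle? Where does H9 sit between O9 and O4? How much has C7-N8 stretched? For comparison, the computation shows C7-N8 measuring 1.48 Å in the path's first minimum, beside O9-H9 measuring 1.00 Å at the reactant end.

The computed saddle point has an O9-C7 length of 1.90 Å and H9-O4 at 1.17 Å and C7-N8 at 1.55 Å and O9-H9 at 1.26 Å at the transition state. How far has each bond changed there? Here GFN2-xTB supplied the Wiberg bond orders. On the carbon side, the structure carries a bond order of 0.37 for O9-C7 at the transition state and a bond order of 0.79 for C7-N8. Around the proton, it carries a bond order of 0.35 for O9-H9 and a bond order of 0.47 for H9-O4. The new bonds come out as O9-C7 at 1.36 Å at the product end of the path and H9-O4 at 0.98 Å in the path's last minimum.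

That leaves the energy. The origin of the energies and structures is OrbMol v2, a neural network potential. The potential imitates ωB97M-V/def2-TZVPD. A small network trained on similar steps at the potential's target DFT level corrected the electronic energies. For the energies, values are gas-phase electronic energy, measured from the reactant-side minimum; in that minimum the molecules lie together as one complex. How high does the barrier lie? The calculation puts this step at a barrier of 9.9 kcal/mol. And where does the step finish? It comes with a -17.3 kcal/mol reaction energy, from the first minimum to the last, with the products still together as one complex. Only one starting arrangement and conformer of the partners was followed. Zero-point energy is missing from the electronic energies, while a hydrogen moves in this step. At the end of this path the pyridine has left the carbon; a shallow tetrahedral adduct on the way is not ruled out at the reference level.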